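`N#CC[S@:7]([S:2][CH3:9])=[O:3]>>[CH2:9]=[S:2].N#CC[S:7][OH:3]`

`Fc1c(F)c(F)c([S@:7]([S:2][CH3:9])=[O:3])c(F)c1F>>[CH2:9]=[S:2].Fc1c(F)c(F)c([S:7][OH:3])c(F)c1F`

As drawn, from left to right, either reaction is a syn elimination of a thiosulfinate over five centres, giving a thiocarbonyl compound and a sulfenic acid.

One change separates the two structures: the group on S7, cyanomethyl in the cyanomethyl member and pentafluorophenyl in the pentafluorophenyl member. The rest of the drawing is shared, so the same labels work for both. Each molecule is a thiosulfinate. S7 carries O3 and the varied group and is bonded to S2, and S2 carries a methyl group with C9 as its carbon. H9 is one of the three hydrogens on C9.

In the cyanomethyl member, the group is a methylene joined to S7 and bearing a cyano group. In the pentafluorophenyl member, it is a six-membered benzene ring joined to S7 through one ring carbon, with a fluorine on each of the other five ring carbons.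

H9 passes from C9 to O3: H9-C9 breaks and H9-O3 forms. S2-S7 breaks as well. C9-S2 rises to a double bond, and S7-O3 drops to a single bond. At the transition state, O3, S7, S2, C9 and H9 form a ring of five atoms.

The varied group sits directly on S7, which is an atom of that ring and one end of the breaking S2-S7 bond. The group's own bond to S7 is drawn alike on both sides.

One product is the thiocarbonyl compound, with C9 double-bonded to S2, identical for both members. The other is the sulfenic acid, in which S7 keeps the varied group and is bonded to O3, and O3 carries the former H9.

The level and the medium stay the same throughout: B3LYP-D3(BJ)/def2-SVP, in the gas phase; two barriers that lie 1.0 kcal/mol or less apart count as too close to call; no structure is optimised anew for the other kind of energy: geometries and harmonic frequencies are those of B3LYP-D3(BJ)/def2-SVP; the zero of both barriers is the reactant at its lowest located minimum; zero-point-corrected means that the zero-point energy of the harmonic vibrations is added to the electronic energy.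

In electronic energy one finds a barrier of 18.9 kcal/mol for the cyanomethyl member and of 16.0 kcal/mol for the pentafluorophenyl member: the pentafluorophenyl member has the lower barrier, by 2.9 kcal/mol.

In the zero-point-corrected energy the barrier is 15.5 kcal/mol for the cyanomethyl member and 12.6 kcal/mol for the pentafluorophenyl member; between the two lies a gap of 2.9 kcal/mol, the pentafluorophenyl member being the lower.

With the change of the kind of energy the cyanomethyl member's barrier moves by -3.4 kcal/mol and the pentafluorophenyl member's by -3.4 kcal/mol; the gap, the pentafluorophenyl member's barrier less the cyanomethyl member's, stays at -2.9 kcal/mol: unchanged to the tenth.

Across 64 counted pairs of 51 reactions in this class, the median size of a barrier's move is 3.5 kcal/mol, that of a gap's move 0.1 kcal/mol; 0.2 kcal/mol or less is the move of eight gaps in ten; among the 32 pairs with a called gap in electronic energy the order is the same in the zero-point-corrected energy for 30, the other way round for none and too close to call for 2; the count takes in this pair too.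

As for a further pair of this class, the gap in electronic energy stands for the gap in the zero-point-corrected energy, give or take 0.2 kcal/mol in eight cases of ten; the barriers themselves move at least twice as far: 3.5 kcal/mol in the median against 0.1 kcal/mol; how true the harmonic treatment is lies outside these numbers.

The gap of this pair moves by 0.0 kcal/mol, which lies within the 0.2 kcal/mol that covers eight cases of ten; and the order stands: the lower barrier is the pentafluorophenyl member's in electronic energy and in the zero-point-corrected energy.

How often such an estimate holds was counted on some computed cases of the class; for further cases it may hold less often.

Oxidised sulfur needs a larger basis than def2-SVP. Outside that comparison, on the same geometries, the more reliable ωB97M-V/def2-TZVP gives electronic barriers of 29.5 kcal/mol for the cyanomethyl member and 26.4 kcal/mol for the pentafluorophenyl member.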